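`CO[C@:3]12[CH:5]=[CH:4][C@H:2]([CH2:9][CH2:11]1)[CH:8]=[C:10]2C#N`

The question is what has to happen to C3-C11 and C2-C9, and to the bonds around them, in `CO[C@:3]12[CH:5]=[CH:4][C@H:2]([CH2:9][CH2:11]1)[CH:8]=[C:10]2C#N>>CO[c:3]1[cH:5][cH:4][cH:2][cH:8][c:10]1C#N.[CH2:9]=[CH2:11]`.

As drawn, from left to right, this step is a retro-Diels-Alder loss of an alkene from a bicyclooctadiene to an arene.

Two bonds break, C3-C11 and C2-C9, and no bond forms between atoms that are unbonded in the reactant. The reactant is a bicyclic compound with C3 and C2 as its bridgeheads. Three bridges of two carbons each join them: C5 and C4, drawn with a double bond; C10 and C8, drawn with a double bond; and the two methylene carbons C11 and C9. C3 carries a methoxy group, C2 a hydrogen, C10 a cyano group and C8 a hydrogen. The bridge of C9 and C11 becomes ethene, in which C9-C11 rises to a double bond. The six remaining carbons make up the benzene ring of the arene, with the methoxy and cyano groups on adjacent ring carbons. C3-C5, C3-C10, C4-C2 and C2-C8 gain double-bond character. C5-C4 and C8-C10 are drawn double in the reactant and as ring bonds of the arene in the product.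

All barriers rest on electronic energies from B3LYP-D3(BJ)/def2-SVP; the zero of every barrier is the reactant at its lowest located minimum; every structure stays as optimised in the gas phase; a solvent model changes the energy alone.

This step has a barrier of 26.2 kcal/mol in the gas phase and one of 25.5 kcal/mol in a conductor-like polarizable continuum model of toluene: a change of -0.7 kcal/mol.

In the class as counted, 158 steps, the median of the shifts is -0.4 kcal/mol, and -0.6 kcal/mol to -0.1 kcal/mol is the span of eight in ten; this step belongs to those counted and lies below that span.

As for a further step of this class, the class's rule gives that step's barrier in the conductor-like model of toluene as the one in the gas phase less 0.4 kcal/mol, in most cases within 0.3 kcal/mol, the farthest that the span runs from its median; such a margin leaves the continuum model's own error aside; with 0.3 kcal/mol of margin on 0.4 kcal/mol, eight cases of ten share the sign of the shift, while its size runs from -0.6 kcal/mol to -0.1 kcal/mol.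

Carried out on this step, the rule gives 26.2 kcal/mol less 0.4 kcal/mol, that is 25.8 kcal/mol, and the calculation in the conductor-like model of toluene has 25.5 kcal/mol, a distance of 0.3 kcal/mol, inside the margin; the barrier in the gas phase, left as it is, lies 0.7 kcal/mol from the value computed in the conductor-like model of toluene; a step past the span's end nearer the median may still be inside the margin, which goes by the longer side.

How often such an estimate holds was counted on some computed cases of the class; for further cases it may hold less often.

With the geometries unchanged, a better level, ωB97M-V/def2-TZVP, gives this step a gas-phase barrier of 33.2 kcal/mol.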